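Notes to self on `COC(=O)O[C:5]([CH2:4][O:8][CH:9]=[CH2:1])=[CH2:3]>>COC(=O)O[C:5](=[CH2:4])[CH2:3][CH2:1][CH:9]=[O:8]`, starting from the drawing. The reactant `[CH2:1]=[CH:9][O:8][CH2:4][C:5](=[CH2:3])OC(=O)OC` is an allyl vinyl ether. O8 sits between the vinyl carbon C9 and the methylene C4. C9 is double-bonded to the terminal methylene C1. C4 is attached to C5, and C5 is double-bonded to the terminal methylene C3. The one substituent on the reacting skeleton is the methyl carbonate group, joined through its oxygen to C5. C1, C3, C4 and C9 carry hydrogens only.

Now the product, `[CH2:4]=[C:5]([CH2:3][CH2:1][CH:9]=[O:8])OC(=O)OC`. C1-C3 forms, joining the two terminal methylene carbons. O8-C4 breaks. C9-O8 rises to a double bond, which gives the aldehyde. C4-C5 rises to a double bond, and the carbonate oxygen stays on C5, now an alkene carbon with C4 as its methylene end. C1-C9 drops to a single bond and C5-C3 drops to a single bond. The atoms C1, C9, O8, C4, C5 and C3 close a loop once C1 meets C3, and in the optimised transition state the reacting atoms form a ring of six atoms in a chair shape.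

Questions to carry along the path. Do the six bond changes happen in one go or in separate stages? Where in the stretch of bond change does the transition state lie? How far have C1-C3 and O8-C4 each come there? How high is the barrier?

Conventions for everything below: charges are IAO charges and bond orders are Wiberg bond orders in the IAO basis; the level is B3LYP-D3(BJ)/def2-SVP in the gas phase and the energies are given in electronic energy, unless something else is named; a barrier is counted from the minimum at the reactant end of the path.

On the stages, along the path the bonds change in one stage.

Walking from the reactant end, the things to watch are the gap between C1 and C3 and the stretch of the ether bond at C4. At a point on the way up, 26% into the stretch of the path in which the bonds change, the electronic energy at B3LYP-D3(BJ)/def2-SVP in the gas phase stands at 23.6 kcal/mol above the minimum at the reactant end of the path; C1-C3 is 2.44 Å long (bond order 0.17), O8-C4 is 1.72 Å long (0.67).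

Next question is where the top is. The calculation finds that the transition state lies at 41% of the stretch of the path in which the bonds change, and judged by how far the bond changes have come, the transition state is central. For the two sigma bonds, at the transition state, O8-C4 is further along than C1-C3. As a marker for each bond, O8-C4 reaches half of its change at 40% of the stretch of the path in which the bonds change, while C1-C3 reaches half of its change at 53% of that stretch.

Beyond the top, look at the same two distances and bond orders again: 51% into the stretch of the path in which the bonds change, the electronic energy at B3LYP-D3(BJ)/def2-SVP in the gas phase stands at 25.6 kcal/mol above the minimum at the reactant end of the path; C1-C3 is 2.20 Å long (bond order 0.47), O8-C4 is 2.01 Å long (0.32).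

That leaves the height of the climb. The path itself has a 27.1 kcal/mol barrier in electronic energy above the minimum at the reactant end of the path at B3LYP-D3(BJ)/def2-SVP in the gas phase. A single-point energy on the same geometries gives a 32.7 kcal/mol barrier in electronic energy above the minimum at the reactant end of the path at ωB97M-V/def2-TZVP//B3LYP-D3(BJ)/def2-SVP in the gas phase.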